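Student: Where on the path of this ring closure does the transition state lie, and how high is it?

Start with what the drawing shows. The reactant `C1CC1/[CH:5]=[CH:1]/COC/[CH:2]=[CH:9]/[CH:4]=[CH2:7]` is one chain with two unsaturated parts. One part is a diene running over C2, C9, C4 and C7, where C7 is a terminal methylene end. The other part is the isolated double bond C5-C1. C5 carries a cyclopropyl group. C1 is tied to C2 through a link of three atoms: a methylene group, the ether oxygen and a second methylene group. The product is `C1CC1[C@H:5]1[CH2:7][CH:4]=[CH:9][C@H:2]2COC[C@@H:1]21`. To get there, C7-C5 forms and C2-C1 forms. C4-C9 rises to a double bond. C7-C4 drops to a single bond, C9-C2 drops to a single bond, and C5-C1 drops to a single bond. In the product a six-membered carbon ring shares one edge with a five-membered ring that contains the oxygen. The path treated here is the one with the trans shape.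

Before any number, here is what a forecaster who saw only the structures made of it. The forecaster pictured a single pericyclic event and expected no intermediate between reactant and product. The forecaster reasoned that the link keeps C1 close to C2, and it reasoned that C7 has to reach the carbon bearing the cyclopropyl group. C2-C1 was therefore expected to change before C7-C5. The forecaster thought that neither partner carries a polar group that would help, and that the link alone would ease the closure. The forecaster judged that the trans shape would cost something extra in the oxygen ring, and its guessed barrier was chosen accordingly. With both new bonds only partly developed at the saddle, the transition state should sit in the middle of the path, in the forecaster's view.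

Now we walk along the path. Two conventions come first. For the energies, barriers are counted from the minimum at the reactant end of the path; unless something else is named they are given in electronic energy, in the gas phase, at B3LYP-D3(BJ)/def2-SVP. For the bonds, by bond order is meant the Wiberg bond order in the IAO basis, by charge the IAO charge.

Look first at the two gaps that have to close, close to the top of the energy profile: at 49% of the stretch of the path in which the bonds change the electronic energy at B3LYP-D3(BJ)/def2-SVP in the gas phase is 21.0 kcal/mol above the minimum at the reactant end of the path, with C7-C5 at 2.31 Å (bond order 0.38), C2-C1 at 2.11 Å (0.43). As to the saddle point itself, the transition state comes at 45% of the stretch of the path in which the bonds change. On its position, the blind forecast that the transition state would be central does not hold: judged by how far the bond changes have come, the transition state is early.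

What is the height of the saddle? The calculation gives a 21.2 kcal/mol barrier in electronic energy above the minimum at the reactant end of the path at B3LYP-D3(BJ)/def2-SVP in the gas phase. A single-point energy on the same geometries yields a 25.6 kcal/mol barrier in electronic energy above the minimum at the reactant end of the path at ωB97M-V/def2-TZVP//B3LYP-D3(BJ)/def2-SVP in the gas phase. Regarding the height, the blind forecast of 26.0 kcal/mol for the barrier in electronic energy above the minimum at the reactant end of the path at B3LYP-D3(BJ)/def2-SVP in the gas phase came out 4.8 kcal/mol too high.

Next comes the question of sequence. For the bond at the cyclopropyl-bearing carbon, C7-C5 is half changed at 56% of the stretch of the path in which the bonds change. For the bond next to the link, C2-C1 is half changed at 53% of that stretch. The blind forecast that C2-C1 would change before C7-C5 along the path stays open: the calculation does not settle it.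

Then look at the same two contacts near the product end, where the rings are all but drawn: at 96% of the stretch of the path in which the bonds change the electronic energy at B3LYP-D3(BJ)/def2-SVP in the gas phase is 17.0 kcal/mol below the minimum at the reactant end of the path, with C7-C5 at 1.76 Å (bond order 0.91), C2-C1 at 1.62 Å (0.92). As for the course of the whole path, the blind forecast that the path would run in one stage holds: the path runs in one stage.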